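The two reactions as drawn are `C/[N+:4]([CH2-:6])=[CH:1]\C#N.C[CH:8]=[CH2:9]>>C[N:4]1[CH2:6][CH2:9][C@H:8](C)[C@@H:1]1C#N` for the methyl member and `C/[N+:4]([CH2-:6])=[CH:1]\C#N.CO[CH:8]=[CH2:9]>>CO[C@H:8]1[C@@H:1](C#N)[N:4](C)[CH2:6][CH2:9]1` for the methoxy member.

One class holds both reactions shown: taken from left to right as drawn, either one is a 1,3-dipolar cycloaddition of an azomethine ylide to an alkene.

One group is changed between them: the methyl group of the methyl member is a methoxy group in the methoxy member. On the left-hand side of each reaction stand two molecules. One is the azomethine ylide, identical in both members: a double bond joins N4 to C1, C1 bears a cyano group, and N4 and C6 carry the formal positive and negative charges. The other is the alkene, with C8 and C9 joined by a double bond and C9 a methylene end. On the right-hand side stands one molecule, a five-membered ring with one nitrogen atom. Running round that ring, the atoms are N4, C6, C9, C8 and C1. Two bonds are new there, C1-C8 and C6-C9. C8-C9 drops to a single bond. The double bond at N4 is gone, and so are both formal charges. On each side the changed group stands on C8, an atom whose bonds change: on the left on an alkene carbon, on the right on the ring carbon bonded to C1 and C9. It is attached through carbon in the methyl member and through oxygen in the methoxy member.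

Reactants and products keep the structures optimised at B3LYP-D3(BJ)/def2-SVP, where their harmonic frequencies are computed as well; only the kind of energy changes; level and medium stay B3LYP-D3(BJ)/def2-SVP and the gas phase; which member has the lower, that is the more negative, reaction energy is said only for differences above 1.0 kcal/mol; for both members the reaction energy is taken between the separate, relaxed molecules of the two sides, right-hand side less left-hand side; free energy is meant at 298.15 K, with each molecule as an ideal gas at 1 atm; two molecules end as one in both reactions: translation and rotation are given up for vibration, a loss of entropy that the free energy counts and the electronic energy does not. The methyl member's reaction energy in electronic energy amounts to -56.8 kcal/mol, the methoxy member's to -53.4 kcal/mol; the two differ by 3.4 kcal/mol, with the methyl member the lower. The methyl member has a reaction energy of -38.4 kcal/mol in free energy, the methoxy member one of -35.8 kcal/mol: a difference of 2.6 kcal/mol, and the methyl member lies lower. Run the methoxy member's reaction forwards and the methyl member's backwards, on paper: the energy of that exchange is the methoxy member's reaction energy less the methyl member's. The shifts from electronic energy to free energy are +18.4 kcal/mol (the methyl member) and +17.6 kcal/mol (the methoxy member); the difference between the two changes by 0.8 kcal/mol, from +3.4 kcal/mol to +2.6 kcal/mol. For this class the count runs over 381 pairs, which draw on 354 reactions: by size, reaction energies shift by 18.6 kcal/mol in the median and differences change by 0.5 kcal/mol; eight in ten differences change by no more than 1.0 kcal/mol; a lower member can be named in electronic energy in 298 pairs: in free energy the same member is lower in 278, the other in none, and the call is too close in 20; this pair was itself counted. If the pair is a new one of this class, take the difference in free energy to be its value in electronic energy: within 1.0 kcal/mol of that value eight times out of ten; the lower member stays the lower in 278 of 298 pairs that can be ranked; single reaction energies are shifted at least twice as much, 18.6 kcal/mol against 0.5 kcal/mol in the median; the counts compare one setting with the other and give no verdict on the harmonic treatment. This pair's own difference changes by 0.8 kcal/mol between the two settings, within the rule's 1.0 kcal/mol; and the methyl member keeps the lower reaction energy from electronic energy to free energy.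

How often such an estimate holds was counted on some computed cases of the class; for further cases it may hold less often.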